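Note to self: start at the reactant end of the path, where both partners stand exactly as drawn. The azide is `C[N:1]=[N+:2]=[N-:7]`. N1 carries the methyl group and is bonded to N2, and N2 is bonded to the terminal N7; the drawing puts a formal plus on N2 and a formal minus on N7. The alkyne is `O=[N+]([O-])c1cccc(C[C:5]#[CH:8])c1`. C8-C5 is its triple bond, C8 is the terminal carbon with the one alkyne hydrogen, and C5 carries a methylene link to a benzene ring with a nitro group in the meta position.

The whole step as drawn: `C[N:1]=[N+:2]=[N-:7].O=[N+]([O-])c1cccc(C[C:5]#[CH:8])c1>>C[n:1]1[n:2][n:7][c:5](Cc2cccc([N+](=O)[O-])c2)[cH:8]1`

As drawn, from left to right, this step is a 1,3-dipolar cycloaddition of an azide to an alkyne.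

Reading across the arrow, N1-C8 forms and N7-C5 forms, so a ring closes through N1, N2, N7, C5 and C8, five atoms in all. The methyl group is still on N1, the hydrogen is still on C8, and the methylene link is still on C5, which places that link on the ring carbon bonded to N7. The nitro-bearing ring is untouched.

Bookkeeping for these notes: unless something else is named, barriers are counted from the complex of the two partners and given in electronic energy, in the gas phase, at B3LYP-D3(BJ)/def2-SVP. Also, by bond order is meant the Wiberg bond order in the IAO basis, by charge the IAO charge.

Three things to settle along the path: the height of the barrier, the place of the transition state, and the progress of the forming bonds there.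

Where do N1 and C8, and N7 and C5, stand near the start of the stretch in which the bonds change? The point at 2% of the stretch of the path in which the bonds change has an electronic energy at B3LYP-D3(BJ)/def2-SVP in the gas phase of 12.8 kcal/mol above the complex of the two partners, with 2.44 Å for N1-C8 (bond order 0.08), 2.55 Å for N7-C5 (0.07).

How high is the barrier on the way to N1-C8 and N7-C5? The calculation finds a barrier of 19.1 kcal/mol in electronic energy above the complex of the two partners at B3LYP-D3(BJ)/def2-SVP in the gas phase. Beside that figure stands a barrier of 23.4 kcal/mol in electronic energy above the complex of the two partners at ωB97M-V/def2-TZVP//B3LYP-D3(BJ)/def2-SVP in the gas phase.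

Where does the transition state lie? The transition state is reached at 30% of the stretch of the path in which the bonds change.

By the bond orders of N1-C8 and N7-C5, how far has it come? The two forming bonds have made 21% of their change in bond order at the transition state, on average: by that measure (under 40% early, over 60% late) it is early; where it lies on the way, in per cent of the stretch, is another measure.

Along the path the bonds change in one stage.

What do N1-C8 and N7-C5 look like near the close of the stretch? The point at 99% of the stretch of the path in which the bonds change has an electronic energy at B3LYP-D3(BJ)/def2-SVP in the gas phase of 58.1 kcal/mol below the complex of the two partners, with 1.45 Å for N1-C8 (bond order 1.19), 1.40 Å for N7-C5 (1.26).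

From the point at 99% of that stretch the energy has 13.5 kcal/mol yet to fall to the minimum at the product end of the path. The step has a reaction energy that comes to -71.6 kcal/mol in electronic energy between the minima at the two ends of the path at B3LYP-D3(BJ)/def2-SVP in the gas phase.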